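`CS[C:3](=[S:5])[O:8][C@H:2](C(F)(F)F)[CH2:7]C#N`

Let me look at what sits around the reacting atoms. C2 carries a trifluoromethyl group, one hydrogen and O8. Its neighbour C7 carries the cyano group, and H7 is one of its hydrogens. O8 is joined to C3. C3 bears the doubly bonded sulfur S5 and a second sulfur with a methyl group on it.

I write the step down: `CS[C:3](=[S:5])[O:8][C@H:2](C(F)(F)F)[CH2:7]C#N>>CS[C:3]([SH:5])=[O:8].N#C/[CH:7]=[CH:2]/C(F)(F)F`.

As drawn, from left to right, this step is a Chugaev elimination.

Now I read the changes off the drawing. H7 moves across: H7-C7 breaks and H7-S5 forms. C2-O8 breaks as well. C7-C2 rises to a double bond, with the cyano group and the trifluoromethyl group on its two ends. O8-C3 rises to a double bond. C3-S5 drops to a single bond. Two product molecules come out.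

At the saddle point the reacting atoms form a ring of six atoms: H7, C7, C2, O8, C3 and S5. The saddle point and the minima on both sides were optimised at B3LYP-D3(BJ)/def2-SVP in gas phase. Every other level is a single point on those geometries.

What is open? How high is this barrier at each level? What is the reaction energy at each? How far does each number differ from that of the geometry's own level? I take the levels by name, one functional after another, one basis set after another.

Energies are given in electronic energy at B3LYP-D3(BJ)/def2-SVP in the gas phase and a barrier is counted from the reactant at its lowest located minimum, unless something else is named. The saddle point of this step has a barrier that comes to 40.3 kcal/mol above the reactant at its lowest located minimum, in electronic energy at B3LYP-D3(BJ)/def2-SVP in the gas phase. One single point on those geometries brings a barrier that comes to 41.8 kcal/mol above the reactant at its lowest located minimum, in electronic energy at B3LYP-D3(BJ)/6-31G(d)//B3LYP-D3(BJ)/def2-SVP in the gas phase. The next brings a barrier that comes to 46.4 kcal/mol above the reactant at its lowest located minimum, in electronic energy at M06-2X/6-311+G(d,p)//B3LYP-D3(BJ)/def2-SVP in the gas phase. Another brings a barrier that comes to 46.8 kcal/mol above the reactant at its lowest located minimum, in electronic energy at M06-2X/def2-TZVP//B3LYP-D3(BJ)/def2-SVP in the gas phase. Then I have a barrier that comes to 45.6 kcal/mol above the reactant at its lowest located minimum, in electronic energy at ωB97M-V/def2-TZVP//B3LYP-D3(BJ)/def2-SVP in the gas phase. The list closes with a barrier that comes to 44.1 kcal/mol above the reactant at its lowest located minimum, in electronic energy at ωB97X-D/def2-TZVP//B3LYP-D3(BJ)/def2-SVP in the gas phase.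

Now the other end of the path, in the same order. The step starts with a 13.9 kcal/mol reaction energy between the separate, relaxed molecules of the two sides, in electronic energy at B3LYP-D3(BJ)/def2-SVP in the gas phase. Beside it I write a 15.7 kcal/mol reaction energy between the separate, relaxed molecules of the two sides, in electronic energy at B3LYP-D3(BJ)/6-31G(d)//B3LYP-D3(BJ)/def2-SVP in the gas phase. Then comes a 14.4 kcal/mol reaction energy between the separate, relaxed molecules of the two sides, in electronic energy at M06-2X/6-311+G(d,p)//B3LYP-D3(BJ)/def2-SVP in the gas phase. Next I note a 13.2 kcal/mol reaction energy between the separate, relaxed molecules of the two sides, in electronic energy at M06-2X/def2-TZVP//B3LYP-D3(BJ)/def2-SVP in the gas phase. The calculation then has a 12.3 kcal/mol reaction energy between the separate, relaxed molecules of the two sides, in electronic energy at ωB97M-V/def2-TZVP//B3LYP-D3(BJ)/def2-SVP in the gas phase. I end this line with a 9.8 kcal/mol reaction energy between the separate, relaxed molecules of the two sides, in electronic energy at ωB97X-D/def2-TZVP//B3LYP-D3(BJ)/def2-SVP in the gas phase.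

Now I set each single point against the level that found the geometry. How far apart are they? I begin here: from B3LYP-D3(BJ)/def2-SVP to B3LYP-D3(BJ)/6-31G(d)//B3LYP-D3(BJ)/def2-SVP the barrier, counted from the reactant at its lowest located minimum, rises by 1.5 kcal/mol; both barriers are in electronic energy in the gas phase. Next, from B3LYP-D3(BJ)/def2-SVP to M06-2X/6-311+G(d,p)//B3LYP-D3(BJ)/def2-SVP the barrier, counted from the reactant at its lowest located minimum, rises by 6.1 kcal/mol; both barriers are in electronic energy in the gas phase. Then, from B3LYP-D3(BJ)/def2-SVP to M06-2X/def2-TZVP//B3LYP-D3(BJ)/def2-SVP the barrier, counted from the reactant at its lowest located minimum, rises by 6.5 kcal/mol; both barriers are in electronic energy in the gas phase. Moving on, from B3LYP-D3(BJ)/def2-SVP to ωB97M-V/def2-TZVP//B3LYP-D3(BJ)/def2-SVP the barrier, counted from the reactant at its lowest located minimum, rises by 5.3 kcal/mol; both barriers are in electronic energy in the gas phase. Finally, from B3LYP-D3(BJ)/def2-SVP to ωB97X-D/def2-TZVP//B3LYP-D3(BJ)/def2-SVP the barrier, counted from the reactant at its lowest located minimum, rises by 3.8 kcal/mol; both barriers are in electronic energy in the gas phase.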